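`O=C1CC[N+:4](=[CH2:2])[N-:9]1.CC(C)(C)[C:3]#[CH:5]>>CC(C)(C)[C:3]1=[CH:5][N:9]2C(=O)CC[N:4]2[CH2:2]1`

`O=C1CC[N+:4](=[CH2:2])[N-:9]1.FC(F)(F)c1ccc([C:3]#[CH:5])cc1>>O=C1CC[N:4]2[CH2:2][C:3](c3ccc(C(F)(F)F)cc3)=[CH:5][N:9]12`

Read from left to right, both reactions drawn here are of one class: each is a 1,3-dipolar cycloaddition of an azomethine imine to an alkyne.

One change between the two drawings: the group on C3. The tert-butyl member has a tert-butyl group there; the 4-(trifluoromethyl)phenyl member has a benzene ring joined to C3 through one ring carbon, with a trifluoromethyl group on the ring carbon opposite. Everything else is shared.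

The azomethine imine is the same molecule in both: a five-membered ring of N4, N9, a carbonyl carbon and two methylene carbons. N9 carries the formal minus charge and is bonded to the carbonyl carbon. N4 carries the formal plus charge and holds the methylene end C2, outside the ring, by a double bond. Each alkyne is terminal: C5 bears a hydrogen, C3 bears the group.

Two bonds form, C2-C3 and N9-C5, and no bond breaks as drawn. C2-N4 drops to a single bond, and C3-C5 goes from a triple to a double bond.

So the group sits directly on C3, an atom that gains a bond. In the 4-(trifluoromethyl)phenyl member, the trifluoromethyl group itself stands on the far side of the benzene ring from C3.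

Each product has two five-membered rings sharing N4 and N9: the original ring with its carbonyl, and a new ring of N4, C2, C3, C5 and N9. The new ring holds its double bond between C3 and C5, with the group still on C3, and neither nitrogen carries a formal charge.

A barrier means, for both members, the height above the separated molecules; no lower barrier is named where the two lie within 1.0 kcal/mol; the barriers are given in electronic energy, in the gas phase; each structure is the one optimised at B3LYP-D3(BJ)/def2-SVP, whatever the level of its energy.

At B3LYP-D3(BJ)/def2-SVP the calculation gives 7.2 kcal/mol for the tert-butyl member and 6.0 kcal/mol for the 4-(trifluoromethyl)phenyl member; the gap is 1.2 kcal/mol, and the lower barrier is the 4-(trifluoromethyl)phenyl member's.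

The tert-butyl member comes to a barrier of 11.3 kcal/mol at ωB97M-V/def2-TZVP, the 4-(trifluoromethyl)phenyl member to one of 9.8 kcal/mol: the two lie 1.5 kcal/mol apart, and the 4-(trifluoromethyl)phenyl member has the lower barrier.

The barriers move by +4.1 kcal/mol for the tert-butyl member and by +3.8 kcal/mol for the 4-(trifluoromethyl)phenyl member between B3LYP-D3(BJ)/def2-SVP and ωB97M-V/def2-TZVP; taken as the 4-(trifluoromethyl)phenyl member's barrier less the tert-butyl member's, the gap is -1.2 kcal/mol at B3LYP-D3(BJ)/def2-SVP and -1.5 kcal/mol at ωB97M-V/def2-TZVP, a move of 0.3 kcal/mol.

Taking the counted pairs of the class together, 150 pairs of 171 reactions, 5.2 kcal/mol is the median size of a barrier's move and 0.3 kcal/mol that of a gap's; eight of ten gaps move by 0.8 kcal/mol or less; of the 104 pairs whose gap is called at B3LYP-D3(BJ)/def2-SVP, the order at ωB97M-V/def2-TZVP is the same in 97, the reverse in none and too close to call in 7; this pair is one of those counted.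

Where a further pair of the class comes in, the gap at B3LYP-D3(BJ)/def2-SVP stands for the gap at ωB97M-V/def2-TZVP, give or take 0.8 kcal/mol in eight cases of ten; the barriers themselves move at least twice as far: 5.2 kcal/mol in the median against 0.3 kcal/mol; the 0.8 kcal/mol comes from the spread of the gaps' moves and says nothing of the error of either level.

With 0.3 kcal/mol, the move of this pair's gap lies within the allowance of 0.8 kcal/mol; the order of the two holds, with the 4-(trifluoromethyl)phenyl member the lower at B3LYP-D3(BJ)/def2-SVP as at ωB97M-V/def2-TZVP.

How often such an estimate holds was counted on some computed cases of the class; for further cases it may hold less often.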